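`O=[C:5]1[CH:2]=[CH:7][C@H:8]1c1cccnc1`

I start with the drawing. I see a four-membered ring made of C5, C2, C7 and C8. C5 carries the carbonyl oxygen. C8 carries a hydrogen and a pyridine ring. That pyridine ring has six ring atoms, one of them a nitrogen, and the carbon joined to C8 is not next to that nitrogen. C2 and C7 share the ring's double bond, and each carries only a hydrogen. So C5 and C8 are neighbours in the ring, and the aromatic group stands right next to the carbonyl carbon.

I write the step out: `O=[C:5]1[CH:2]=[CH:7][C@H:8]1c1cccnc1>>O=[C:5]=[CH:2]/[CH:7]=[CH:8]\c1cccnc1`. The step drawn here, read from left to right, is an electrocyclic ring opening of a cyclobutenone to a vinylketene.

When I come to bonds in numbers, the bond orders are of Wiberg's kind, in the IAO basis. Now I compare the two sides. The right side is an open chain: oxygen, C5, C2, C7, C8, then the pyridine ring. C5-C8 breaks, and that opens the ring. It is the one bond that breaks, and no bond forms. C5-C2 rises to a double bond. C7-C8 rises to a double bond. C2-C7 drops to a single bond. C5 then holds two double bonds, one to its oxygen and one to C2.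

Three things stay open for me: the place of the transition state, its height, and the state of C5-C8 there. I walk the path from the reactant end. Here the level is B3LYP-D3(BJ)/def2-SVP in the gas phase, energies are told in electronic energy and a barrier is measured from the minimum at the reactant end of the path, save where something else is named. I fix my eye on C5-C8. In the calculation, the point at 7% of the stretch of the path in which the bonds change has an electronic energy at B3LYP-D3(BJ)/def2-SVP in the gas phase of 6.7 kcal/mol above the minimum at the reactant end of the path, with 1.71 Å for C5-C8 (bond order 0.80).

Where does the transition state lie? The transition state is reached at 58% of the stretch of the path in which the bonds change. How high does it stand? The calculation gives a barrier that comes to 24.6 kcal/mol above the minimum at the reactant end of the path, in electronic energy at B3LYP-D3(BJ)/def2-SVP in the gas phase. Beside it stands a barrier that comes to 28.8 kcal/mol above the minimum at the reactant end of the path, in electronic energy at ωB97M-V/def2-TZVP//B3LYP-D3(BJ)/def2-SVP in the gas phase. How far has C5-C8 come at the transition state? At the transition state the breaking bond stands at 59% of its change in bond order; under 40% counts as early and over 60% as late, so it is central; the per cent of the stretch measures something else, the place on the way. The path has a single stage.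

I keep watching C5-C8. Then, in the calculation, the point at 94% of the stretch of the path in which the bonds change has an electronic energy at B3LYP-D3(BJ)/def2-SVP in the gas phase of 13.8 kcal/mol above the minimum at the reactant end of the path, with 2.43 Å for C5-C8 (bond order 0.12). From the point at 94% of that stretch the energy has 21.0 kcal/mol yet to fall to the minimum at the product end of the path. For the step as a whole I have a reaction energy of -7.2 kcal/mol between the minima at the two ends of the path, in electronic energy at B3LYP-D3(BJ)/def2-SVP in the gas phase.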